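I start with what is drawn. The reaction for the methoxycarbonyl member is `COC(=O)[C:5]1=[CH:2][CH:6]=[CH:8]C1.CCC[CH:4]=[O:7]>>CCC[C@@H:4]1[C@:5]2(C(=O)OC)C[C@@H:8]([CH:6]=[CH:2]2)[O:7]1`. The diene ring has five carbons, and the ester group sits directly on C5. In the other member the diene is `C[C:5]1=[CH:2][CH:6]=[CH:8]C1`, with a methyl group on that same atom. The aldehyde `CCC[CH:4]=[O:7]` stays unchanged, with its propyl chain on C4. So the varied group stands on an atom that gains a bond. Two bonds form: C5-C4 and C8-O7. C5-C2 drops to a single bond, C2-C6 rises to a double bond, C6-C8 drops to a single bond, and C4-O7 drops to a single bond.

Now the forecast. The forecaster reasoned that the methyl group would ease bond formation at C5 by pushing density into the diene. The forecaster argued that the ester group would do the opposite by drawing density out of the diene. The conjugation of the ester with the diene would be lost as C5 turns tetrahedral, at an added cost. The larger ester group should add a further cost at the quaternary centre forming on C5. The forecaster expected the methyl member to have the lower barrier and guessed the size of the gap.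

The setting, unless another is named: electronic energy, ωB97M-V/def2-TZVP//B3LYP-D3(BJ)/def2-SVP, the gas phase, with a barrier measured from the separated molecules. Each member's transition state is the exo one; the endo paths are not compared here. As to the order of the two members, the blind forecast that the methyl member would have the lower barrier does not hold: the barrier in electronic energy above the separated molecules at ωB97M-V/def2-TZVP//B3LYP-D3(BJ)/def2-SVP in the gas phase for the methoxycarbonyl member, 22.3 kcal/mol, is lower than that for the methyl member, 23.5 kcal/mol. The blind forecast of 3.0 kcal/mol for the gap by which the methyl member would lie below the other, both barriers taken in electronic energy above the separated molecules at ωB97M-V/def2-TZVP//B3LYP-D3(BJ)/def2-SVP in the gas phase, came out 4.2 kcal/mol too large. I fix the difference from member to member: the barrier in electronic energy above the separated molecules at ωB97M-V/def2-TZVP//B3LYP-D3(BJ)/def2-SVP in the gas phase of the methoxycarbonyl member lies 1.2 kcal/mol below that of the methyl member.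

I turn to the transition states, and I need a yardstick. By bond order is meant the Wiberg bond order in the IAO basis, at B3LYP-D3(BJ)/def2-SVP. The group sits on C5. The bond to ask about is C5-C4. The two members are about the same in the mean share of their change in bond order that the two forming bonds have made and the share of its change in bond order that C5-C4 has made, all at the transition state. I commit to that and move to the other forming bond. In the calculation, C8-O7 has covered 41% of the way to its product bond order at the transition state of the methyl member, and C8-O7 has covered 46% of the way to its product bond order at the transition state of the methoxycarbonyl member.

How evenly do the bonds change? The synchronicity at the transition state of the methoxycarbonyl member, 0.94, is larger than that at the transition state of the methyl member, 0.88. Where on the path does the saddle point sit? The transition state is central in both members.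

The step ends at the bicyclic product, drawn for the ester member as `CCC[C@H]1O[C@@H]2C=C[C@@]1(C(=O)OC)C2`. For the two ends of the step, the reaction energy in electronic energy between the separate, relaxed molecules of the two sides at ωB97M-V/def2-TZVP//B3LYP-D3(BJ)/def2-SVP in the gas phase for the methyl member, -10.4 kcal/mol, is lower than that for the methoxycarbonyl member, -8.0 kcal/mol. One comparison remains. The barrier in electronic energy above the separated molecules at B3LYP-D3(BJ)/def2-SVP in the gas phase for the methyl member, 20.4 kcal/mol, and that for the methoxycarbonyl member, 19.5 kcal/mol, are about the same.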